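The question is what the step `N#Cc1cccc(-[c:2]2[n:5][n:1][cH:8][n:3][n:9]2)c1.CO[C:7]#[CH:6]>>CO[C:7]1=[CH:6][C@:2]2(c3cccc(C#N)c3)[N:5]=[N:1][C@H:8]1[N:3]=[N:9]2` makes and changes, bond by bond, between its two molecules.

C2 carries a phenyl ring with a cyano group in the meta position, and C8 carries a hydrogen; C7 carries a methoxy group through its oxygen, and C6 carries a hydrogen. The left side holds two molecules. `N#Cc1cccc(-c2nncnn2)c1` is built on a six-membered ring of four nitrogens and two carbons, with the nitrogens in two adjacent pairs, and `C#COC` is a terminal alkyne with a methoxy group at its substituted end. As drawn, from left to right, this step is a Diels-Alder reaction of an azine with an alkyne.

The right side holds the one molecule `CO[C:7]1=[CH:6][C@:2]2(c3cccc(C#N)c3)[N:5]=[N:1][C@H:8]1[N:3]=[N:9]2`. On this side C2-C6 forms and C8-C7 forms, two new bonds. Each of them joins a carbon with a substituent to a carbon with a hydrogen. No bond breaks outright. C6-C7 is a triple bond on the left side and a double bond on the right. In the nitrogen ring, C2-N5, C2-N9, N1-C8 and N3-C8 each drops to a single bond, N5-N1 rises to a double bond, and N9-N3 rises to a double bond. Both C2 and C8 have three neighbours on the left side and four on the right, and both are drawn with a defined configuration on the right. They are bridgeheads there, linked by three bridges of two atoms each: two pairs of nitrogens and the pair C6 and C7.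

The class is one in which two molecules become one; a single level serves throughout, B3LYP-D3(BJ)/def2-SVP in the gas phase, for geometries and harmonic frequencies too; the two reaction energies told here are taken between the separate, relaxed molecules of the two sides, as the product side's energy less the reactant side's; for the free energies every species is an ideal gas at 1 atm and 298.15 K; the entropy term is minus the temperature times the change of entropy, product side less reactant side, a plus sign for entropy lost. A correction of +16.7 kcal/mol leads from this step's reaction energy of -44.3 kcal/mol in electronic energy to -27.6 kcal/mol in free energy. +14.7 kcal/mol is the entropy term by itself: two freely moving molecules have become one, which trades translation and rotation for vibration; what is left of the correction, +2.0 kcal/mol, is zero-point energy and thermal enthalpy. Over 30,148 computed steps of every class in which two molecules become one (up to 28 non-hydrogen atoms), the median of the corrections is +18.1 kcal/mol and four in five fall between +16.0 kcal/mol and +19.8 kcal/mol; where no class is known, the rule by the count of molecules serves: add 18.1 kcal/mol to the electronic reaction energy and keep a margin of 2.1 kcal/mol. That margin comes from the classes counted, most of them cycloadditions, and does not hold for every class: many steps that join two molecules add only about 15 kcal/mol. In this one class 182 steps are counted: median correction +17.7 kcal/mol, four fifths of them between +15.7 kcal/mol and +19.3 kcal/mol; this step lies inside that range. On a further step of the class the estimate of the reaction energy in free energy is its electronic reaction energy plus 17.7 kcal/mol, with a margin of 2.0 kcal/mol (that range's widest reach from the median: at least four in five of the counted corrections are inside that margin); it is the correction's spread that the margin measures: how accurate the reaction energy is at this level is another matter. This step by the count of molecules: -26.2 kcal/mol, against -27.6 kcal/mol from the calculation, a gap of 1.4 kcal/mol, inside the count's margin of 2.1 kcal/mol. The class's rule, worked likewise: -44.3 kcal/mol plus 17.7 kcal/mol gives -26.6 kcal/mol, and that lies 1.0 kcal/mol from the computed -27.6 kcal/mol, inside the class's margin of 2.0 kcal/mol; here the class's rule comes nearer.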